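One partner is `CC[N+:9](=[CH2:3])[O-:8]`. The ethyl group sits on N9, which carries a formal positive charge and is doubly bonded to C3, a methylene end. O8, bonded to N9, carries a formal negative charge. The other partner is `O=C[CH:1]=[CH2:7]`. The formyl group sits on C1, and C1 is doubly bonded to C7, a second methylene end. The drawing joins the two into `CC[N:9]1[CH2:3][C@H:1](C=O)[CH2:7][O:8]1`. Its ring reads N9, C3, C1, C7, O8, the ethyl group stays on N9, the formyl group stays on C1, and no atom carries a formal charge.

As drawn, from left to right, this step is a 1,3-dipolar cycloaddition of a nitrone to an alkene.

Two bonds form, C3-C1 and O8-C7. C3-N9 drops to a single bond, and C1-C7 drops to a single bond. Each new bond links an end atom of the three-atom unit C3, N9, O8 to an atom of the unit C1, C7. C3-C1 joins a methylene end of one partner to the carbon with the formyl group on the other. O8-C7 joins the oxygen to the remaining methylene end. N9 stays bonded to O8 in the ring as drawn.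

The path can now be followed through these atoms. Unless the sentence names something else, read every energy as electronic energy at B3LYP-D3(BJ)/def2-SVP in the gas phase and every barrier as measured from the complex of the two partners. Also, by bond order is meant the Wiberg bond order in the IAO basis. How far apart do C3 and C1 stand, and O8 and C7, at the opening point taken here? 4% into the stretch of the path in which the bonds change, the electronic energy at B3LYP-D3(BJ)/def2-SVP in the gas phase stands at 2.3 kcal/mol above the complex of the two partners; C3-C1 is 2.75 Å long (bond order 0.06), O8-C7 is 2.39 Å long (0.12).

The path has a single stage. The transition state of this path is endo, with the formyl group as the reference group, and s-trans. Where on the path does it lie? The transition state lies at 48% of the stretch of the path in which the bonds change.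

How high is this transition state? The calculation gives a 9.9 kcal/mol barrier at B3LYP-D3(BJ)/def2-SVP in the gas phase, in electronic energy, above the complex of the two partners. Beside it stands a 12.4 kcal/mol barrier at ωB97M-V/def2-TZVP//B3LYP-D3(BJ)/def2-SVP in the gas phase, in electronic energy, above the complex of the two partners.

Is the transition state early or late? Early or late is judged here by the bond orders: on average the two forming bonds have come 39% of their way at the transition state (early under 40%, late over 60%), which makes it early; the place on the way, in per cent of the stretch, is a second measure.

What do C3-C1 and O8-C7 look like at the next point along the path? 50% into the stretch of the path in which the bonds change, the electronic energy at B3LYP-D3(BJ)/def2-SVP in the gas phase stands at 9.8 kcal/mol above the complex of the two partners; C3-C1 is 2.22 Å long (bond order 0.36), O8-C7 is 1.94 Å long (0.47). The point at 50% of that stretch is not the path's end: its energy stands 29.9 kcal/mol above the minimum at the product end of the path. The step as a whole comes to a -20.1 kcal/mol reaction energy at B3LYP-D3(BJ)/def2-SVP in the gas phase, in electronic energy, between the minima at the two ends of the path.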